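Which bonds have to be made, and which broken, in `CC(C)C[C:9]#[N+:6][CH2-:5].CN(C)[C:1]#[N:3]>>CC(C)C[C:9]1=[N:6][CH2:5][N:3]=[C:1]1N(C)C`?

The step drawn here, read from left to right, is a 1,3-dipolar cycloaddition of a nitrile ylide to a cyano group.

Two bonds have to form, C9-C1 and C5-N3, and none has to break. C9-C1 links one end of the ylide to the carbon of the cyano group, and C5-N3 links the other end of the ylide to the cyano nitrogen.

What stands at the reacting atoms of the ylide? Its chain of three atoms runs C9, N6, C5. C9 carries an isobutyl group, N6 bears the formal positive charge, and C5 is a methylene end with the formal negative charge.

And at the cyano group? C1 carries a dimethylamino group, and N3 is a terminal nitrogen, joined to C1 by a triple bond.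

What is new in the product? It has a ring of five atoms, C9, C1, N3, C5 and N6, and no formal charge. C1-N3 is drawn as a double bond there, and the triple bond of the ylide is drawn double too. C5 now stands between two nitrogens, N6 and N3.

Harmonic frequencies, geometries and energies all come from B3LYP-D3(BJ)/def2-SVP; ideal gases, 1 atm each, 298.15 K; both barriers are heights above the separated molecules; throughout this class two molecules meet at the saddle point.

A free energy of activation holds more than the electronic barrier: the changes in zero-point energy and thermal enthalpy, and the entropy change times minus the temperature.

In free energy the barrier of this step reads 19.7 kcal/mol, in electronic energy 5.3 kcal/mol: they differ by the correction, +14.4 kcal/mol.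

Taken alone the entropy term amounts to +13.6 kcal/mol; joining two freely moving molecules into one unit at the saddle point trades translation and rotation for vibration.

The median of the corrections over 34 counted steps of this class is +13.3 kcal/mol; between +12.7 kcal/mol and +14.2 kcal/mol lie four of five; the step told here lies over that range.

A margin of 0.9 kcal/mol around the electronic barrier plus 13.3 kcal/mol took in at least four in five of these steps: keep it for a further step.

Here: 18.6 kcal/mol by the sum, 19.7 kcal/mol by the calculation: 1.1 kcal/mol apart, outside the margin.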